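`C[C:5]1=[C:1](c2cccc(C(F)(F)F)c2)[O:2][C:6](=[O:10])[C:7]1=[O:4]`

A methyl group sits on C5 and a phenyl ring with a trifluoromethyl group in its meta position sits on C1, in the reaction `C[C:5]1=[C:1](c2cccc(C(F)(F)F)c2)[O:2][C:6](=[O:10])[C:7]1=[O:4]>>C[C:5]([C:1](c1cccc(C(F)(F)F)c1)=[O:2])=[C:7]=[O:4].[C-:6]#[O+:10]`. The step drawn here, read from left to right, is a loss of carbon monoxide from a furan-2,3-dione to an alpha-oxoketene. The reactant `C[C:5]1=[C:1](c2cccc(C(F)(F)F)c2)[O:2][C:6](=[O:10])[C:7]1=[O:4]` is one five-membered ring of C5, C1, O2, C6 and C7, and it holds the double bond C5-C1 and two adjacent carbonyl groups, with O10 on C6 and O4 on C7. C6 carries no substituent beyond O10, and it stands between O2 and C7. Both bonds that break end at this carbon: O2-C6 and C6-C7. No new bond joins two atoms that were apart in the reactant, and the ring is gone on the product side. C6 and O10 make up a separate molecule there, carbon monoxide `[C-:6]#[O+:10]`, drawn with a triple bond between C6 and O10, a formal negative charge on C6 and a formal positive charge on O10. The other product, `C[C:5](=[C:7]=[O:4])[C:1](=[O:2])c1cccc(C(F)(F)F)c1`, is an open chain. With O2-C6 broken, O2 is bonded to C1 alone, and O2-C1 rises to a double bond, the ketone carbonyl next to the aryl ring. C5-C1 drops to a single bond. C7, cut from C6, is bonded to C5 through a bond that rises to a double bond, and this C7-C5 bond belongs to the cumulated ketene unit of the product. Geometries, harmonic frequencies and energies are all computed at B3LYP-D3(BJ)/def2-SVP in the gas phase; a reaction energy here is the product side's energy less the reactant side's, taken between the separate, relaxed molecules of the two sides; throughout this class one molecule becomes two. The electronic reaction energy of this step, 24.7 kcal/mol, becomes 20.4 kcal/mol with zero-point energy: the correction amounts to -4.3 kcal/mol. The correction is a change in zero-point energy, the energy that every vibration keeps even at absolute zero: one molecule ends as two, so some vibrations have turned into free motion, and the product side holds less zero-point energy. For the 8,144 computed steps of whatever class in which one molecule becomes two, the largest with 24 non-hydrogen atoms, -3.8 kcal/mol is the median correction, and from -5.0 kcal/mol to -2.4 kcal/mol lie four in five; for any such step of a class not counted here: take 3.8 kcal/mol off its electronic reaction energy; margin 1.4 kcal/mol. In this one class 350 steps are counted: median correction -4.3 kcal/mol, four fifths of them between -4.5 kcal/mol and -3.9 kcal/mol; this step lies inside that range. To estimate the reaction energy with zero-point energy of a further step of this class, take 4.3 kcal/mol off its electronic reaction energy and allow 0.4 kcal/mol, that range's farthest reach from its median; the margins told here describe the correction's spread, not the reaction energy's accuracy. On this step the coarser rule gives 20.9 kcal/mol against 20.4 kcal/mol computed: 0.5 kcal/mol apart, inside the coarser rule's margin of 1.4 kcal/mol. With the class's median, 24.7 kcal/mol less 4.3 kcal/mol, the estimate for this step, 20.4 kcal/mol, meets the computed value to the tenth; the nearer estimate is the class's. On the same geometries the more reliable ωB97M-V/def2-TZVP gives this step an electronic reaction energy of +16.2 kcal/mol.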